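A methyl ester group, a para-bromophenyl group and a methyl group on nitrogen are what the drawing shows around the reacting atoms of this dione: `COC(=O)[C:1]1=[C:7](c2ccc(Br)cc2)[N:5](C)[C:4](=[O:6])[C:10]1=[O:9]>>COC(=O)[C:1](/[C:7](c1ccc(Br)cc1)=[N:5]/C)=[C:10]=[O:9].[C-:4]#[O+:6]`. The step drawn here, read from left to right, is a loss of carbon monoxide from a pyrrole-2,3-dione to an imidoylketene.

The starting molecule is a five-membered ring of four carbons and one nitrogen. Going round it, C1 carries the methyl ester group and is double-bonded to C7. C7 carries the para-bromophenyl group and is joined by a single bond to N5. N5 carries the methyl group and is joined to C4. C4 is a ring carbonyl carbon, double-bonded to O6, and with N5 it makes up an amide inside the ring. C4 is also joined to C10, a second carbonyl carbon with its double bond to O9, and C10 closes the ring back onto C1. The two carbonyl carbons are neighbours, and C4 is held in the ring by nitrogen on one side and by C10 on the other.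

Two ring bonds break in this step, N5-C4 and C4-C10, and both belong to C4. C4 leaves with O6 as carbon monoxide, and C4-O6 rises from a double bond to the triple bond of that product. What remains of the ring is an open chain. N5-C7 rises to a double bond, giving an imine whose nitrogen bears the methyl group and whose carbon bears the para-bromophenyl group. C1-C7 drops to a single bond. C10-C1 rises to a double bond, and C1, C10 and O9 now form the ketene unit, with C1 bearing the methyl ester group and the imine carbon.

On geometries from B3LYP-D3(BJ)/def2-SVP throughout: electronic energies in the gas phase, with barriers from the reactant at its lowest located minimum. Between B3LYP-D3(BJ)/def2-SVP and B3LYP-D3(BJ)/def2-TZVP this step's barrier moves by -5.2 kcal/mol: from 45.7 kcal/mol to 40.5 kcal/mol. Eight of ten of the 84 steps of its class computed alike show a move between -5.8 kcal/mol and -4.6 kcal/mol, with a median of -4.9 kcal/mol: this step lies inside that span. A next step of this class computed alike: its barrier at B3LYP-D3(BJ)/def2-SVP plus the class's median, give or take 0.9 kcal/mol, is what to expect at B3LYP-D3(BJ)/def2-TZVP: it held in eight of ten or more of these steps. This step's own sum, 40.8 kcal/mol, misses its barrier at B3LYP-D3(BJ)/def2-TZVP by 0.3 kcal/mol: within the allowance.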